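What is the barrier of the step `N[C:5](N)=[CH:2]C[C:4](=O)[CH3:1]>>N[C:5](N)([C@H:2]1C[C:4]1=O)[CH3:1]` in two kinds of calculation, and what allowance does a next step of its class need?

C1-C5 and C4-C2 are the two bonds that have to be made, C1-C4 is the one that has to be broken, and C5-C2 drops to a single bond. By its class are meant the steps of two public data sets, computed anew, that share its pattern of bonds formed, broken and changed in order between the same elements.

Let us take the reactant, `[CH3:1][C:4](=O)C[CH:2]=[C:5](N)N`, slowly. It is an open chain of five carbons with one molecule taking part in the step. Reading from the left end of the chain, C1 is a methyl carbon, bonded to the carbonyl carbon C4, which holds the ketone oxygen. The second carbon neighbour of C4 is an unlabelled methylene carbon, and that methylene carbon is bonded to C2. C2 carries one hydrogen and stands in a carbon-carbon double bond to C5, the end of the chain. C5 carries two amino groups and has no hydrogen. The methylene carbon keeps its two hydrogens and stays bonded to both C2 and C4. Neither structure carries a formal charge, and the two molecules are isomers of each other.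

At the saddle point, the reacting atoms C1, C4, C2 and C5 form a ring of four atoms.

The product, `[CH3:1][C:5](N)(N)[C@H:2]1C[C:4]1=O`, has a new ring of three carbons, made up of C2, C4 and the methylene carbon: it is a cyclopropanone, with the ketone oxygen on C4. C5 stands outside that ring and now bears the methyl group, both amino groups and C2.

Barriers from the minimum at the reactant end of the path, in electronic energy, in the gas phase, on geometries optimised at B3LYP-D3(BJ)/def2-SVP. This step's barrier is 87.1 kcal/mol at M06-2X/def2-TZVP and 87.4 kcal/mol at ωB97M-V/def2-TZVP: it moves by +0.3 kcal/mol. In its class, 256 steps computed alike, the same change comes to +0.8 kcal/mol in the median and to between -0.4 kcal/mol and +2.1 kcal/mol in eight of ten: this step lies inside that span. A next step of this class computed alike: its barrier at M06-2X/def2-TZVP plus the class's median, give or take 1.3 kcal/mol, is what to expect at ωB97M-V/def2-TZVP: it held in eight of ten or more of these steps. On this step itself 87.1 kcal/mol with the median added gives 87.9 kcal/mol, 0.5 kcal/mol from the 87.4 kcal/mol at ωB97M-V/def2-TZVP: within that allowance; without the median added the miss is 0.3 kcal/mol; this step is one of the 256 steps counted.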